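Look at what is drawn: `N(C[CH:7]=[CH2:6])(C(=O)c1ccc(cc1)C(C)(C)C)c1c(c(cc[c:8]1)Cl)C(Nc1cccc(c1)C(=O)O)=O>>c1c(C(C)(C)C)ccc(c1)C(N1c2[c:8](ccc(c2C(=O)Nc2cc(C(O)=O)ccc2)Cl)[CH2:6][CH:7]C1)=O`. The unpaired electron sits on C8, an aryl carbon. On one side of C8 stands the ring carbon that carries the nitrogen, and on the other side a ring carbon that bears a hydrogen. That nitrogen also holds a benzoyl group with a tert-butyl substituent, and the allyl chain. In this chain a methylene links the nitrogen to C7, and C6 is the terminal carbon of the double bond. Further round the ring, past the nitrogen-bearing carbon, come an amide group, whose nitrogen carries a second aryl ring with a carboxylic acid group, and then a chlorine.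

The drawing shows an attack of an aryl radical on an allyl group that makes a six-membered ring. C6-C8 forms, and C6-C7 becomes a single bond. No bond breaks as drawn, and in the product the unpaired electron sits on C7.

How close do C6 and C8 come at the saddle point, and how much has the double bond stretched there? The optimised structure shows a C6-C8 distance of 2.35 Å at the saddle point and C6-C7 at 1.34 Å at the transition state. For comparison, the allyl double bond has C6-C7 at 1.32 Å at the reactant end of the path. The new ring has C6-C8 measuring 1.51 Å at the path's product end and C6-C7 at 1.49 Å at the path's product end.

Now the energy. How high is the climb, and what does the whole step give? Both geometries and energies come from OrbMol v2 (a neural network potential). For the figures here, the measure is gas-phase electronic energy, from the minimum at the start of the path. The calculation finds a barrier of 3.9 kcal/mol. For the whole step there is a reaction energy of -39.5 kcal/mol, between the two end minima. The barrier is that of a single initial conformer. The potential approximates ωB97M-V with def2-TZVPD.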